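`CC(=O)[C:9]#[N+:2][O-:4].C[C:5]#[C:7]Br`

Two bonds have to be made: C9-C5 forms and O4-C7 forms. They join `CC(=O)[C:9]#[N+:2][O-:4]` and `C[C:5]#[C:7]Br` into the ring of `CC(=O)[c:9]1[n:2][o:4][c:7](Br)[c:5]1C`, and no bond between labelled atoms is broken outright. In the drawn product O4 is bonded to C7, the carbon that bears bromine, and C9 is bonded to C5, the carbon that bears the methyl group. At the transition state the reacting atoms form a ring of five atoms.

How high is the saddle point, and against what is it counted? One convention comes before any value: energies are given in electronic energy at ωB97M-V/def2-TZVP//B3LYP-D3(BJ)/def2-SVP in the gas phase, unless something else is named, and a barrier is counted from the separated molecules. Under this convention the calculation finds a barrier of 15.8 kcal/mol in electronic energy above the separated molecules at ωB97M-V/def2-TZVP//B3LYP-D3(BJ)/def2-SVP in the gas phase.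

What does zero-point energy do to this number? With it included, the computed value is a barrier of 16.4 kcal/mol in electronic energy with zero-point energy above the separated molecules at ωB97M-V/def2-TZVP//B3LYP-D3(BJ)/def2-SVP in the gas phase.

And the enthalpy? Here the saddle point stands at a barrier of 16.1 kcal/mol in enthalpy above the separated molecules at ωB97M-V/def2-TZVP//B3LYP-D3(BJ)/def2-SVP in the gas phase.

What happens on the way to free energy? The harmonic treatment yields a barrier of 27.7 kcal/mol in free energy (harmonic, 1 atm) above the separated molecules at ωB97M-V/def2-TZVP//B3LYP-D3(BJ)/def2-SVP in the gas phase. At the level of the geometry, going from electronic energy to free energy (harmonic, 1 atm) at B3LYP-D3(BJ)/def2-SVP in the gas phase raises the barrier, counted from the separated molecules, by 11.9 kcal/mol.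

Does the handling of the low modes matter? Treated after Grimme, the same saddle point has a barrier of 28.4 kcal/mol in free energy (low modes after Grimme, 1 atm) above the separated molecules at ωB97M-V/def2-TZVP//B3LYP-D3(BJ)/def2-SVP in the gas phase.

Which standard state is meant? The standard state of a free energy for dissolved species refers every species to unit molar concentration, whereas the gas convention refers it to unit pressure. On the molar scale the result is a barrier of 26.5 kcal/mol in free energy (low modes after Grimme, 1 M) above the separated molecules at ωB97M-V/def2-TZVP//B3LYP-D3(BJ)/def2-SVP in the gas phase.

From where else can the count begin? The two partners form a complex on their way to the saddle point, and this complex is a starting point of its own. Counted from it, the climb comes out as a barrier of 21.3 kcal/mol in electronic energy above the complex of the two partners at ωB97M-V/def2-TZVP//B3LYP-D3(BJ)/def2-SVP in the gas phase. In free energy with the same starting point the calculation has a barrier of 22.8 kcal/mol in free energy (low modes after Grimme, 1 M) above the complex of the two partners at ωB97M-V/def2-TZVP//B3LYP-D3(BJ)/def2-SVP in the gas phase.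

How far apart do the two zeros lie at the level of the geometry? There, counted from the complex of the two partners the barrier in electronic energy at B3LYP-D3(BJ)/def2-SVP in the gas phase is 7.1 kcal/mol higher than counted from the separated molecules. One caution: in a basis of this size each partner borrows the other's basis functions once the two are close, which lowers the complex and the transition state by a few kcal/mol against the separated molecules (basis-set superposition).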